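`C/[C:7](C(=O)C(F)(F)F)=[S+:5]\[O-:2].FC(F)(F)[C:4]#[C:8]C(F)(F)F`

I start with the drawing. C7 carries a methyl group and a carbonyl group that bears a trifluoromethyl group, and it is double-bonded to S5. S5 has a formal plus charge and holds O2, which has a formal minus charge. On the partner, C4 and C8 are joined by a triple bond, and each of them carries one trifluoromethyl group. I write the step out: `C/[C:7](C(=O)C(F)(F)F)=[S+:5]\[O-:2].FC(F)(F)[C:4]#[C:8]C(F)(F)F>>C[C@@:7]1(C(=O)C(F)(F)F)[S:5][O:2][C:8](C(F)(F)F)=[C:4]1C(F)(F)F`. As drawn, from left to right, this step is a 1,3-dipolar cycloaddition of a sulfine (a thiocarbonyl oxide) to an alkyne. This sulfine has two forms, and this step starts from the one with the larger group on carbon across from the oxygen; its barrier and reaction energy count from that form alone.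

The drawing tells me what has to happen. Two bonds form: C7-C4 and O2-C8. C7-S5 drops to a single bond. C4-C8 is drawn triple on the left and double on the right. The product holds a ring of five atoms, linked in the order C7, S5, O2, C8, C4.

At the saddle point the reacting atoms form a ring of five atoms. That saddle point is s-cis: the non-reacting carbonyl group on C7 has its oxygen on the same side of its bond to C7 as the double bond C7-S5. The saddle point and the minima on both sides were optimised at B3LYP-D3(BJ)/def2-SVP. Every other level is a single point on those geometries. How high is the barrier at the level of the geometry? What does each other level do to that number? For the numbers ahead, the level is B3LYP-D3(BJ)/def2-SVP in the gas phase, the energies are given in electronic energy and a barrier is counted from the separated molecules, unless something else is named.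

I take the shifts now. I keep the functional and change the basis set. In the calculation, going from B3LYP-D3(BJ)/def2-SVP to B3LYP-D3(BJ)/def2-TZVP//B3LYP-D3(BJ)/def2-SVP, in electronic energy in the gas phase, raises the barrier, counted from the separated molecules, by 10.3 kcal/mol. Now I change the functional and keep that basis set, for two levels. For the first of them, going from B3LYP-D3(BJ)/def2-SVP to PBE0-D3(BJ)/def2-TZVP//B3LYP-D3(BJ)/def2-SVP, in electronic energy in the gas phase, raises the barrier, counted from the separated molecules, by 9.4 kcal/mol. For the second, going from B3LYP-D3(BJ)/def2-SVP to ωB97M-V/def2-TZVP//B3LYP-D3(BJ)/def2-SVP, in electronic energy in the gas phase, raises the barrier, counted from the separated molecules, by 10.1 kcal/mol. The remaining level has a functional and a basis set of its own. There, going from B3LYP-D3(BJ)/def2-SVP to M06-2X/6-311+G(d,p)//B3LYP-D3(BJ)/def2-SVP, in electronic energy in the gas phase, raises the barrier, counted from the separated molecules, by 3.9 kcal/mol.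

What are the barriers themselves? I take the levels in the same order. My starting point is a 9.8 kcal/mol barrier at B3LYP-D3(BJ)/def2-SVP in the gas phase, in electronic energy, above the separated molecules. With the basis set changed, the calculation gives a 20.1 kcal/mol barrier at B3LYP-D3(BJ)/def2-TZVP//B3LYP-D3(BJ)/def2-SVP in the gas phase, in electronic energy, above the separated molecules. Next comes a 19.2 kcal/mol barrier at PBE0-D3(BJ)/def2-TZVP//B3LYP-D3(BJ)/def2-SVP in the gas phase, in electronic energy, above the separated molecules. After that I have a 19.9 kcal/mol barrier at ωB97M-V/def2-TZVP//B3LYP-D3(BJ)/def2-SVP in the gas phase, in electronic energy, above the separated molecules. The remaining entry is a 13.7 kcal/mol barrier at M06-2X/6-311+G(d,p)//B3LYP-D3(BJ)/def2-SVP in the gas phase, in electronic energy, above the separated molecules.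

Now the reaction energies. What does each level give for the two ends of the step? Closing the ring comes with a -64.5 kcal/mol reaction energy at B3LYP-D3(BJ)/def2-SVP in the gas phase, in electronic energy, between the separate, relaxed molecules of the two sides. With the basis set changed, I have a -44.3 kcal/mol reaction energy at B3LYP-D3(BJ)/def2-TZVP//B3LYP-D3(BJ)/def2-SVP in the gas phase, in electronic energy, between the separate, relaxed molecules of the two sides. Next comes a -52.8 kcal/mol reaction energy at PBE0-D3(BJ)/def2-TZVP//B3LYP-D3(BJ)/def2-SVP in the gas phase, in electronic energy, between the separate, relaxed molecules of the two sides. After that stands a -55.1 kcal/mol reaction energy at ωB97M-V/def2-TZVP//B3LYP-D3(BJ)/def2-SVP in the gas phase, in electronic energy, between the separate, relaxed molecules of the two sides. The remaining entry is a -66.0 kcal/mol reaction energy at M06-2X/6-311+G(d,p)//B3LYP-D3(BJ)/def2-SVP in the gas phase, in electronic energy, between the separate, relaxed molecules of the two sides.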